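Which groups sit on the reacting atoms in this step, and which bonds are new on the right-hand side?

The step is drawn as `C[S@:5](=O)[O:7][CH2:8][C:4](c1cccc(C#N)c1)=[CH2:9]>>C[S@@:5](=O)([CH2:9][C:4](c1cccc(C#N)c1)=[CH2:8])=[O:7]`.

The step drawn here, read from left to right, is a [2,3] rearrangement of an allyl sulfinate to an allyl sulfone.

Take the left side. S5 carries a methyl group and a doubly bonded oxygen, and its third bond runs to O7. O7 is joined to C8, a methylene carbon, and C8 is joined to C4. C4 carries a phenyl ring with a cyano group in the meta position, and a double bond joins C4 to C9, a terminal methylene carbon.

The right side is the allyl sulfone, an isomer of the left side, and neither molecule carries a formal charge. Its sulfur holds a methyl group and two doubly bonded oxygens, and its fourth bond runs to a methylene carbon on the alkene carbon that bears the phenyl ring.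

Now the bonds, atom by atom. The new bond on the product side is C9-S5, between the sulfur and the carbon that stands as the terminal methylene on the left. C8-O7 breaks, and C8 holds no oxygen on the right. O7-S5 rises to a double bond. C4-C8 rises to a double bond, and C9-C4 drops to a single bond, which makes C8 the terminal methylene carbon of the product. At the transition state the reacting atoms form a ring of five atoms.

All energies are electronic energies in the gas phase; the geometries come from B3LYP-D3(BJ)/def2-SVP and stay the same at both levels; a reaction energy is the difference between the reactant and the product, each at its lowest located minimum. This step's reaction energy reads 3.7 kcal/mol at B3LYP-D3(BJ)/def2-SVP and -11.2 kcal/mol at B3LYP-D3(BJ)/def2-TZVP, a shift of -14.9 kcal/mol; the two levels give the reaction energy opposite signs. Over 97 counted steps of this class, shifts run from -15.4 kcal/mol to -13.2 kcal/mol in eight cases of ten, with a median of -14.5 kcal/mol; among those counted, this step lies inside that span. With a further step of this class in hand, the reaction energy at B3LYP-D3(BJ)/def2-TZVP is estimated as the one at B3LYP-D3(BJ)/def2-SVP less 14.5 kcal/mol, give or take 1.3 kcal/mol, as far as that span reaches from the median; what the margin covers is the shift's spread among the counted steps, not the error of either level. Worked on this step, 3.7 kcal/mol less 14.5 kcal/mol makes -10.8 kcal/mol; at B3LYP-D3(BJ)/def2-TZVP the calculation gives -11.2 kcal/mol; 0.4 kcal/mol apart, inside the margin.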